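Which groups sit at the reacting atoms of `C1CC1[N+:7](=[CH2:1])[O-:3].CC/[CH:9]=[N:6]/C>>CC[C@@H:9]1[CH2:1][N:7](C2CC2)[O:3][N:6]1C`? In the nitrone `[CH2:1]=[N+:7]([O-:3])C1CC1`, N7 carries a cyclopropyl group and a formal positive charge, O3 carries a formal negative charge, and the methylene end C1 is doubly bonded to N7. In the imine `CC/[CH:9]=[N:6]/C`, C9 bears an ethyl group and one hydrogen, N6 bears a methyl group, and C9 is doubly bonded to N6.

The step drawn here, read from left to right, is a 1,3-dipolar cycloaddition of a nitrone to an imine. This way round is one of two ways in which these two partners could add; calculation alone does not settle which way such partners take in an experiment.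

Which bonds change between these atoms? C1-C9 forms, joining the methylene end to the imine carbon. O3-N6 forms, joining the nitrone oxygen to the imine nitrogen. C1-N7 drops to a single bond, and C9-N6 drops to a single bond.

What is new in the product `CC[C@@H:9]1[CH2:1][N:7](C2CC2)[O:3][N:6]1C`? It holds a five-membered ring with O3 between its two nitrogens. N7 and O3 now carry no formal charge, and N7 bears the cyclopropyl group beside its two ring bonds. C9 is now a stereocentre, bearing the ethyl group and one hydrogen.

Both barriers count from the separated molecules, at B3LYP-D3(BJ)/def2-SVP in the gas phase, with geometries and harmonic frequencies of that level; in this class two molecules meet at the saddle point. Vibrations keep half a quantum each even at absolute zero: the zero-point energy; its change on the way to the saddle point goes into the barrier. This step's barrier is 16.2 kcal/mol in electronic energy and 18.0 kcal/mol with zero-point energy: a correction of +1.8 kcal/mol. Four in five of 65 counted steps of the class show a correction from +1.6 kcal/mol to +2.2 kcal/mol, median +2.0 kcal/mol; this step's correction lies inside that range. The rule to carry over: electronic barrier plus 2.0 kcal/mol gives the barrier with zero-point energy, within 0.4 kcal/mol for at least four in five counted steps. Here: 16.2 kcal/mol plus 2.0 kcal/mol makes 18.2 kcal/mol, against 18.0 kcal/mol computed: 0.2 kcal/mol apart, inside the margin.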